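Two bonds have to be made in `C/[N:1]=[N+:5](\C)[N-:7]C(=O)C(F)(F)F.COC[CH:4]=[CH2:2]>>COC[C@H:4]1[N:7](C(=O)C(F)(F)F)[N:5](C)[N:1](C)[CH2:2]1`: N1-C2 and N7-C4. Nothing has to be broken outright; what gives way is one of the two links in each of two double bonds.

The step drawn here, read from left to right, is a 1,3-dipolar cycloaddition of an azimine to an alkene.

The left side holds two molecules. One is an open chain of three nitrogens, N1, N5 and N7. N1 carries a methyl group and is double-bonded to N5. N5 carries another methyl group and the formal positive charge. N7 carries the formal negative charge and a trifluoroacetyl group, attached through its carbonyl carbon. The other molecule is allyl methyl ether: C2 is its methylene end, and C4 is the alkene carbon with one hydrogen and the methoxymethyl group.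

The new bond N1-C2 joins the methyl-bearing end nitrogen to the methylene end. The new bond N7-C4 joins the acylated nitrogen to the carbon with the side chain. N1-N5 drops to a single bond, and C2-C4 drops to a single bond.

The right side is one neutral molecule, a saturated five-membered ring of three nitrogens and two carbons, in the sequence N7, N5, N1, C2, C4. Neither N5 nor N7 carries a formal charge in it. N1 now has three single bonds, to its methyl group, to N5 and to C2. C4 is a stereocentre, bearing N7, C2, the methoxymethyl group and one hydrogen, and the product is drawn as one configuration at that carbon.

A reaction energy is the difference between the separate, relaxed molecules of the two sides; electronic energies in the gas phase are used throughout; the geometries come from B3LYP-D3(BJ)/def2-SVP and stay the same at both levels. This step's reaction energy reads -50.0 kcal/mol at M06-2X/def2-TZVP and -51.9 kcal/mol at ωB97M-V/def2-TZVP: the reaction energy shifts by -1.9 kcal/mol. For this class (232 counted steps), the median shift is -2.1 kcal/mol, with eight of ten between -2.6 kcal/mol and -1.2 kcal/mol; this step, one of those counted, lies inside that span. Given a further step of the class, the class's rule gives its reaction energy at ωB97M-V/def2-TZVP as the one at M06-2X/def2-TZVP less 2.1 kcal/mol, give or take 0.9 kcal/mol (how far the span above reaches from its median); that margin is on the change of level alone. This step by the rule: -50.0 kcal/mol less 2.1 kcal/mol comes to -52.1 kcal/mol; the value computed at ωB97M-V/def2-TZVP is -51.9 kcal/mol, a gap of 0.2 kcal/mol, inside the margin.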